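Start with what hangs on the reacting atoms in `COC(=O)C[N+:4](=[CH2:3])[O-:8].FC(F)(F)C[C:1]#[CH:7]>>COC(=O)C[N:4]1[CH2:3][C:1](CC(F)(F)F)=[CH:7][O:8]1`. The step drawn here, read from left to right, is a 1,3-dipolar cycloaddition of a nitrone to an alkyne. The nitrone on the left, `[CH2:3]=[N+:4]([O-:8])CC(=O)OC`, has a bare methylene end at C3, which carries two hydrogens and is double-bonded to N4. N4 bears the formal plus charge and O8 the formal minus charge, and the remaining substituent on N4 is a methylene linked to a methyl ester. The alkyne partner, `[CH:7]#[C:1]CC(F)(F)F`, is terminal: C7 holds one hydrogen, and C1 holds a methylene capped by a trifluoromethyl group. As drawn, the ester group sits one carbon away from N4, and the trifluoromethyl group sits one carbon away from C1. On the right stands a single molecule, `COC(=O)C[N:4]1[CH2:3][C:1](CC(F)(F)F)=[CH:7][O:8]1`, a neutral five-membered ring built from N4, C3, C1, C7 and O8. Two bonds form. The new bond C3-C1 joins the methylene end of the nitrone to the substituted alkyne carbon, and the new bond O8-C7 joins the nitrone oxygen to the alkyne carbon that bears the hydrogen. No bond is gone outright, but C3-N4 drops to a single bond and C1-C7 drops to a double bond, the one double bond in the ring. C1 has no hydrogen: its neighbours are C3, C7 and the methylene of the side chain. O8, a terminal atom on the left, is bonded to N4 and C7 on the right. Neither formal charge appears in the product.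

Electronic energies in the gas phase are used throughout; both levels are run on one set of geometries, from B3LYP-D3(BJ)/def2-SVP; by reaction energy is meant the difference between the separate, relaxed molecules of the two sides. For this step the calculation gives a reaction energy of -51.9 kcal/mol at M06-2X/def2-TZVP and of -54.3 kcal/mol at ωB97M-V/def2-TZVP, a shift of -2.4 kcal/mol. Among the 416 steps counted for this class, the shift has a median of -2.8 kcal/mol, eight of ten from -3.7 kcal/mol to -1.9 kcal/mol; among those counted, this step lies inside that span. With a further step of this class in hand, the estimate of the reaction energy at ωB97M-V/def2-TZVP is the value at M06-2X/def2-TZVP less 2.8 kcal/mol, with a margin of 0.9 kcal/mol (how far the span above reaches from its median); such a margin covers the move from one level to the other and says nothing of the error left at the second. This step by the rule: -51.9 kcal/mol less 2.8 kcal/mol comes to -54.7 kcal/mol, where ωB97M-V/def2-TZVP gives -54.3 kcal/mol; 0.4 kcal/mol apart, inside the margin.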